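How high is the barrier for this step, and what does its transition state look like?

It helps to take this the way somebody would who has only the drawing. What the forecaster could see was the reaction as drawn and the bonds that change; what it could not see was any number from the calculation.

Here is that drawing: `N#CC[C:2](CC#N)=[O+:9][O-:8].C[OH:4]>>C[O:4][C:2](CC#N)(CC#N)[O:9][OH:8]`. The step drawn here, read from left to right, is a gas-phase addition of the O-H bond of a single water or alcohol molecule across a carbonyl oxide. Partner A is `N#CC[C:2](CC#N)=[O+:9][O-:8]`, which bears C2, O8 and O9, and partner B is `C[OH:4]`, which bears H4 and O4.

Let us read the drawing slowly. C2 carries two cyanomethyl groups and a double bond to O9, and O9 is joined to O8. The formal plus charge sits on O9 and the formal minus charge on O8. Partner B has O4 between a methyl group and H4. Going across the arrow, C2-O4 forms, O8-H4 forms and O4-H4 breaks, while C2-O9 drops to a single bond. C2 ends with four single bonds, to O4, O9 and two carbons.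

From these structures the forecaster reasoned that C2 should be strongly electrophilic. It expected O8 to be a good proton acceptor. It thought O4 would be nucleophilic and H4 acidic. The forecaster reasoned that both changes could then run in one cyclic arrangement. It thought the two cyanomethyl groups would pull electron density away from C2 and make C2 easier to attack. It also thought they would hamper the approach of O4. The forecaster assumed that the partners would start from a complex with H4 already aimed at O8. It reasoned that this complex would already have paid for organising the ring. From these points the forecaster inferred a figure for the barrier. The forecaster expected a strongly exothermic addition, and it reasoned that the transition state should therefore come early. It pictured H4 still on O4 at that point, and it guessed a length for O4-H4 and a length for O8-H4.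

Now let us turn to the calculation and begin with the orbitals of the two partners. Partner A offers the LUMO of partner A at -3.1 eV at B3LYP-D3(BJ)/def2-SVP, and partner B offers the HOMO of partner B at -7.3 eV at B3LYP-D3(BJ)/def2-SVP. Of the two possible pairings, the gap from the HOMO of partner B to the LUMO of partner A at B3LYP-D3(BJ)/def2-SVP, 4.2 eV, is smaller than the gap from the HOMO of partner A to the LUMO of partner B at B3LYP-D3(BJ)/def2-SVP, 8.8 eV.

Next we need a yardstick for the energies: barriers are counted from the complex of the two partners; unless something else is named they are given in free energy (low modes after Grimme, 1 M), in the gas phase, at ωB97M-V/def2-TZVP//B3LYP-D3(BJ)/def2-SVP. With that settled, the calculation gives a barrier in free energy (low modes after Grimme, 1 M) above the complex of the two partners at ωB97M-V/def2-TZVP//B3LYP-D3(BJ)/def2-SVP in the gas phase that comes to 5.9 kcal/mol. The blind forecast of 9.0 kcal/mol for the barrier in free energy (low modes after Grimme, 1 M) above the complex of the two partners at ωB97M-V/def2-TZVP//B3LYP-D3(BJ)/def2-SVP in the gas phase came out 3.1 kcal/mol too high. The other energy worth knowing is a reaction energy in free energy (low modes after Grimme, 1 M) between the minima at the two ends of the path at ωB97M-V/def2-TZVP//B3LYP-D3(BJ)/def2-SVP in the gas phase that comes to -38.9 kcal/mol. The path has a single stage.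

Now take the bonds one at a time, starting with the one that breaks. The path opens with O4-H4 at 0.98 Å at the reactant end of the path, and the saddle point has O4-H4 at 1.05 Å at the transition state. The forecast of 1.08 Å for O4-H4 came out 0.03 Å too long, which counts as a hit. The bond that forms to H4 reaches O8-H4 at 0.97 Å at the product end of the path, and the saddle point has O8-H4 at 1.53 Å at the transition state. The forecast of 1.45 Å for O8-H4 came out 0.08 Å too short, which counts as a hit. The new bond between the two partners reaches C2-O4 at 1.39 Å at the product end of the path, and the saddle point has C2-O4 at 2.03 Å at the transition state.

For the last part of your question we need one more convention: by bond order is meant the Wiberg bond order in the IAO basis, by charge the IAO charge, at B3LYP-D3(BJ)/def2-SVP. On that measure the saddle point has C2-O4 with a bond order of 0.31 at the transition state, O8-H4 with a bond order of 0.24 and O4-H4 with a bond order of 0.64. The drawn double bond of partner A appears as C2-O9 with a bond order of 1.39. Each bond can also be set against the change it makes along the path: C2-O4 stands at 31% of its change in bond order, O8-H4 stands at 19% of its change in bond order, and O4-H4 stands at 18% of its change in bond order. O8-H4 and O4-H4 are about equally far along at the transition state, and along the path O8-H4 and O4-H4 change together. The three forming and breaking bonds have made 23% of their change in bond order on average at the transition state. The blind forecast that the transition state would be early holds: the transition state is early.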